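`C[C:9]1(C)[S:2][CH:7]=[CH:1][CH:6]=[C:3]1C1CC1`

Study note: one step, one molecule on each side. Two methyl groups sit on C9 and a cyclopropyl group sits on its ring neighbour C3 in `C[C:9]1(C)[S:2][CH:7]=[CH:1][CH:6]=[C:3]1C1CC1`, and the other side of the step is `C[C:9](C)=[C:3](C1CC1)/[CH:6]=[CH:1]\[CH:7]=[S:2]`. As drawn, from left to right, this step is a six-electron ring opening of a 2H-thiopyran, in which the bond from sulfur to the saturated ring carbon breaks, to an open-chain thiocarbonyl compound with a cis middle double bond. The reactant is a six-membered ring of five carbons and one sulfur, with S2 bonded to the saturated C9 and to the alkene carbon C7. C9 and C3 carry no hydrogen, while C7, C1 and C6 carry one each. The product is an open chain running S2, C7, C1, C6, C3, C9, with sulfur at one end and the carbon bearing the methyl groups at the other. S2-C9 breaks, and it is the one bond lost outright. No pair of atoms is newly joined; what is new on the product side is a set of double bonds between atoms already bonded in the reactant. S2-C7 rises to a double bond, the thiocarbonyl group of the product. C6-C1 rises to a double bond, the cis one in the middle of the chain. C9-C3 rises to a double bond, and that double bond carries the methyl groups and the cyclopropyl group. C3-C6 drops to a single bond. C1-C7 drops to a single bond. For both reaction energies the reactant side's energy is taken off the product side's: a difference between the reactant and the product, each at its lowest located minimum; throughout this class one molecule becomes another; a single level serves throughout, B3LYP-D3(BJ)/def2-SVP in the gas phase, for geometries and harmonic frequencies too. A correction of -1.3 kcal/mol leads from this step's reaction energy of 17.1 kcal/mol in electronic energy to 15.8 kcal/mol with zero-point energy. Zero-point energy is what vibrations hold even at absolute zero; as many molecules leave as entered, and what changes is how stiff the vibrations are. Taking every class together, over 14,077 computed steps in which one molecule becomes another, none larger than 26 non-hydrogen atoms, 0.0 kcal/mol is the median correction, and from -0.9 kcal/mol to +1.8 kcal/mol lie four in five; a step of an unknown class can go by its electronic reaction energy alone, give or take 1.8 kcal/mol. For the 290 steps counted in this class alone the correction has a median of -1.0 kcal/mol and spans -1.2 kcal/mol to -0.8 kcal/mol in four cases of five; the step told here stands under that range. For a further step of the class: take 1.0 kcal/mol off its electronic reaction energy to obtain the one with zero-point energy; margin 0.2 kcal/mol, as far as that range reaches from the median; the margins told here describe the correction's spread, not the reaction energy's accuracy. Worked on this step, the rule by the count of molecules keeps 17.1 kcal/mol; computed: 15.8 kcal/mol; 1.3 kcal/mol apart, inside the count's margin of 1.8 kcal/mol. With the class known, 17.1 kcal/mol less 1.0 kcal/mol comes to 16.1 kcal/mol, which leaves 0.3 kcal/mol to the computed 15.8 kcal/mol, outside the class's margin of 0.2 kcal/mol; the nearer estimate is the class's.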